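`CC(C)(C)/[CH:9]=[CH:4]/[CH2:3][N:5]=[N+:7]=[N-:8]`

I start with what both reactions share. An azide chain of three nitrogens, N5, N7 and N8, sits on the methylene carbon C3. C3 is joined to C4, and C4 carries a double bond to C9. The tert-butyl member is drawn as `CC(C)(C)/[CH:9]=[CH:4]/[CH2:3][N:5]=[N+:7]=[N-:8]>>CC(C)(C)[C@@H:9]([CH:4]=[CH2:3])[N:8]=[N+:7]=[N-:5]`. The 2-pyridyl member is drawn as `c1ccc(/[CH:9]=[CH:4]/[CH2:3][N:5]=[N+:7]=[N-:8])nc1>>c1ccc([C@@H:9]([N:8]=[N+:7]=[N-:5])[CH:4]=[CH2:3])nc1`. I read the labels on both sides. One bond forms, N8-C9. One bond breaks, N5-C3. C3-C4 rises to a double bond, and C4-C9 drops to a single bond. The azide has moved across the three carbons, and its outer nitrogen N8 is now the attached one.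

Now the one change. The group on C9 is tert-butyl in one reaction and 2-pyridyl in the other. C9 is an atom that gains a bond, so the change sits directly on a reacting atom. C3 lies two bonds away from C9.

That leaves me with open questions. What does the change do to the barrier? Does N8-C9, at the carbon that carries the group, respond to it? Does N5-C3, at the other end of the carbon chain? Where does each reaction end?

The barrier comes now. Unless something else is named, an energy here is an electronic energy at ωB97M-V/def2-TZVP on geometries from B3LYP-D3(BJ)/def2-SVP in the gas phase, and a barrier is counted from the reactant at its lowest located minimum. From the tert-butyl member to the 2-pyridyl member the barrier in electronic energy above the reactant at its lowest located minimum at ωB97M-V/def2-TZVP//B3LYP-D3(BJ)/def2-SVP in the gas phase goes up by 1.6 kcal/mol, from 26.3 kcal/mol to 27.9 kcal/mol.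

I turn to the transition state of each member. By bond order is meant the Wiberg bond order in the IAO basis, by charge the IAO charge, at B3LYP-D3(BJ)/def2-SVP. I begin at C9, where the group stands. How far has N8-C9 come, and what charges sit on the reacting atoms? The two members are about the same in the share of its change in bond order that N8-C9 has made, the charge on N8, the charge on N5 and the charge on C3, all at the transition state. And the charge on C9 itself? In the calculation I find C9 with a charge of -0.02 e at the transition state of the tert-butyl member, next to C9 with a charge of -0.04 e at the transition state of the 2-pyridyl member.

Then the other end of the chain. How far has N5-C3 gone? The share of its change in bond order that N5-C3 has made at the transition state of the tert-butyl member, 64%, is smaller than that at the transition state of the 2-pyridyl member, 71%.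

Now I set the two bonds against each other within each member. At the transition state of the tert-butyl member, N8-C9 is less advanced than N5-C3. N5-C3 is further along than N8-C9 at the transition state of the 2-pyridyl member. Where on the path does the saddle point stand? The transition state is central in both members.

I move on to the products. The reaction energy in electronic energy between the separate, relaxed molecules of the two sides at ωB97M-V/def2-TZVP//B3LYP-D3(BJ)/def2-SVP in the gas phase for the tert-butyl member, -0.3 kcal/mol, is lower than that for the 2-pyridyl member, 3.7 kcal/mol.

I close with the barrier pair from the geometry calculation. The barrier in electronic energy above the reactant at its lowest located minimum at B3LYP-D3(BJ)/def2-SVP in the gas phase for the 2-pyridyl member, 25.4 kcal/mol, is higher than that for the tert-butyl member, 23.5 kcal/mol.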